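`C/[C:8]([CH:2]=[C:3](N)N)=[CH:1]/N`

Look at the ring of atoms in which the bonds change: C1, C8, C2 and C3, four carbons that form a ring of four at the saddle point. You start from the open chain `C/[C:8]([CH:2]=[C:3](N)N)=[CH:1]/N`. C8 carries a methyl group and is double-bonded to C1, which bears one amino group. C8 is also joined by a single bond to C2, and C2 is double-bonded to C3, which bears two amino groups. What has to happen to reach `C[C:8]1=[CH:2][C:3](N)(N)[CH:1]1N`? The two chain ends meet, and C3-C1 forms. C3-C2 drops to a single bond, C8-C2 rises to a double bond, and C8-C1 drops to a single bond. So one new bond closes the chain and the double bond ends up in the middle of the old chain.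

Now you need a convention for the energies, and it also tells you where the geometries come from: unless something else is named, an energy here is an electronic energy at B3LYP-D3(BJ)/def2-SVP in the gas phase, and a barrier is counted from the minimum at the reactant end of the path. The saddle point and the minima on both sides of it were optimised there; every other level named below is a single point on those structures.

Here are the questions to keep open. How high is the climb from the open chain to the saddle point? How does that number move when the level changes?

Take the climb. For the closing of the chain the calculation gives a 51.4 kcal/mol barrier in electronic energy above the minimum at the reactant end of the path at B3LYP-D3(BJ)/def2-SVP in the gas phase. What about the other levels? The calculation gives a 52.1 kcal/mol barrier in electronic energy above the minimum at the reactant end of the path at B3LYP/def2-SVP//B3LYP-D3(BJ)/def2-SVP in the gas phase. Going on to the next name, the calculation gives a 55.3 kcal/mol barrier in electronic energy above the minimum at the reactant end of the path at M06-2X/def2-TZVP//B3LYP-D3(BJ)/def2-SVP in the gas phase. The remaining level yields a 53.3 kcal/mol barrier in electronic energy above the minimum at the reactant end of the path at ωB97M-V/def2-TZVP//B3LYP-D3(BJ)/def2-SVP in the gas phase.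

Where does the closed product stand against the open chain? At the geometry's own level the calculation gives a reaction energy in electronic energy between the minima at the two ends of the path at B3LYP-D3(BJ)/def2-SVP in the gas phase that comes to 21.1 kcal/mol. Next you find a reaction energy in electronic energy between the minima at the two ends of the path at B3LYP/def2-SVP//B3LYP-D3(BJ)/def2-SVP in the gas phase that comes to 21.1 kcal/mol. Then comes a reaction energy in electronic energy between the minima at the two ends of the path at M06-2X/def2-TZVP//B3LYP-D3(BJ)/def2-SVP in the gas phase that comes to 18.9 kcal/mol. The list closes with a reaction energy in electronic energy between the minima at the two ends of the path at ωB97M-V/def2-TZVP//B3LYP-D3(BJ)/def2-SVP in the gas phase that comes to 15.8 kcal/mol.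

Now the shifts of the climb, in the same order of levels. Set against B3LYP-D3(BJ)/def2-SVP, B3LYP/def2-SVP//B3LYP-D3(BJ)/def2-SVP moves the barrier, counted from the minimum at the reactant end of the path, by 0.7 kcal/mol, which counts as about the same, both in electronic energy in the gas phase. Set against B3LYP-D3(BJ)/def2-SVP, M06-2X/def2-TZVP//B3LYP-D3(BJ)/def2-SVP raises the barrier, counted from the minimum at the reactant end of the path, by 3.9 kcal/mol, both in electronic energy in the gas phase. Set against B3LYP-D3(BJ)/def2-SVP, ωB97M-V/def2-TZVP//B3LYP-D3(BJ)/def2-SVP raises the barrier, counted from the minimum at the reactant end of the path, by 1.9 kcal/mol, both in electronic energy in the gas phase.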